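`C/[C:2](O)=[C:9](\N)[N:4]=[C:5]=O`

The bonds to be made and changed, C2-C5, C9-C2, C9-N4 and N4-C5, are read from the labelled reaction `C/[C:2](O)=[C:9](\N)[N:4]=[C:5]=O>>C[C:2]1(O)[C:5](=O)[N:4]=[C:9]1N`. A carbon-carbon bond forms, a carbon-nitrogen single bond becomes a double bond, a carbon-carbon double bond becomes a single bond and a carbon-nitrogen double bond becomes a single bond: this pattern the step shares with the other members of its class, steps that start from one molecule, all from a public data set, all recomputed at one level. For the class it counts which bonds change and which of them share an atom, nothing else in the molecule; no member has more than 10 non-hydrogen atoms. The reactant is an open chain with no ring. C2 carries a methyl group and a hydroxyl group and is double-bonded to C9. C9 carries an amino group and is single-bonded to N4. N4 is double-bonded to C5, and C5 is double-bonded to an oxygen atom. N4, C5 and that oxygen make up an isocyanate group. The chain of bonds runs C2, C9, N4, C5, and its two end atoms, C2 and C5, carry no bond to each other. In the step, C2-C5 forms. C9-C2 drops to a single bond. C9-N4 rises to a double bond. N4-C5 drops to a single bond. The product holds a ring of four atoms, closed by the new bond between C2 and C5. In that ring C2 bears the methyl and hydroxyl groups, C5 is a carbonyl carbon, and C9 bears the amino group and the new double bond to N4. The two barriers told here count from the minimum at the reactant end of the path; in this class one molecule passes through the saddle point; all at B3LYP-D3(BJ)/def2-SVP in the gas phase, the geometries and harmonic frequencies too. To the electronic barrier is added the change in zero-point energy, the energy that a molecule's vibrations keep even at absolute zero. This step's barrier is 36.8 kcal/mol in electronic energy and 36.1 kcal/mol with zero-point energy: a correction of -0.7 kcal/mol. 190 steps counted for the class: a median correction of -0.9 kcal/mol, four in five between -1.7 kcal/mol and -0.4 kcal/mol; this step's correction lies inside that range. For a further step of the class: its electronic barrier less 0.9 kcal/mol, margin 0.8 kcal/mol: enough in at least four of five counted steps. Tried on this step: 36.8 kcal/mol with 0.9 kcal/mol taken off comes to 35.9 kcal/mol; the calculation gives 36.1 kcal/mol: 0.2 kcal/mol off, inside the margin.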